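`COC(=O)c1ccc([CH2:8][CH2:4][O:1][CH:3]=[O:9])cc1>>COC(=O)c1ccc([CH:8]=[CH2:4])cc1.[O:1]=[CH:3][OH:9]`

`Fc1ccccc1[CH2:8][CH2:4][O:1][CH:3]=[O:9]>>[OH:9][CH:3]=[O:1].Fc1ccccc1[CH:8]=[CH2:4]`

The two reactions shown share their class: either one, taken from left to right as drawn, is an ester pyrolysis (syn elimination of an acid from a carboxylic or carbonic ester).

The 4-(methoxycarbonyl)phenyl member and the 2-fluorophenyl member share one reacting core: a formate ester whose oxygen O1 carries a two-carbon chain, C4 and then C8, with a benzene ring on C8. In both members, one molecule stands on the left-hand side and two on the right-hand side. On the left stands the ester, in which C8 bears H8 and the ring, C4 is bonded to O1, O1 to C3, and C3 to O9, the carbonyl oxygen. On the right stand an alkene, which has the ring on C8, and formic acid. The right-hand side has one new bond, H8-O9. Two bonds are gone, H8-C8 and C4-O1. C8-C4 rises to a double bond, O1-C3 rises to a double bond, and C3-O9 drops to a single bond.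

The two members differ in one group, the aryl group on C8. It sits directly on an atom whose bonds change, on both sides of the arrow. In the 4-(methoxycarbonyl)phenyl member, the methoxycarbonyl group stands on the ring position opposite the carbon bonded to C8. In the 2-fluorophenyl member, the fluorine stands on the ring carbon next to the one bonded to C8. Each of these two substituents is separated from C8 by ring atoms.

Right-hand side less left-hand side, taken between the separate, relaxed molecules of the two sides: that is either member's reaction energy; neither the kind of energy nor the level changes: each number is an electronic reaction energy at B3LYP-D3(BJ)/def2-SVP; lower means more negative or less positive, and a lower member is named only where the two differ by more than 1.0 kcal/mol; in the solvent model no structure is relaxed again: reactants and products stand as optimised in the gas phase.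

The 4-(methoxycarbonyl)phenyl member has a reaction energy of 17.5 kcal/mol in the gas phase, the 2-fluorophenyl member one of 18.8 kcal/mol: the 4-(methoxycarbonyl)phenyl member is lower in reaction energy by 1.3 kcal/mol.

The reaction energies in a conductor-like polarizable continuum model of acetonitrile are 14.9 kcal/mol (the 4-(methoxycarbonyl)phenyl member) and 15.8 kcal/mol (the 2-fluorophenyl member): too close to call, the difference being 0.9 kcal/mol.

On paper, the 2-fluorophenyl member's reaction forwards and the 4-(methoxycarbonyl)phenyl member's backwards add up to an exchange, whose energy is the 2-fluorophenyl member's reaction energy less the 4-(methoxycarbonyl)phenyl member's.

As the medium changes, the 4-(methoxycarbonyl)phenyl member's reaction energy shifts by -2.6 kcal/mol, the 2-fluorophenyl member's by -3.0 kcal/mol; the difference was +1.3 kcal/mol and becomes +0.9 kcal/mol: a change of 0.4 kcal/mol.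

For this class the count runs over 156 pairs, which draw on 168 reactions: a pair's difference changes by a median of 0.3 kcal/mol, against 2.9 kcal/mol for a reaction energy alone, both as sizes; in eight pairs out of ten the change is 0.6 kcal/mol or less; a lower member is named in the gas phase in 87 pairs; in the conductor-like model of acetonitrile that member stays lower in 75, gives way in none, and the call is too close in 12; this pair is part of that count.

If the pair is a new one of this class, take the difference in the conductor-like model of acetonitrile to be its value in the gas phase: within 0.6 kcal/mol of that value eight times out of ten; of the 87 ranked pairs the ranking survives in 75; single reaction energies are shifted at least twice as much, 2.9 kcal/mol against 0.3 kcal/mol in the median; agreement between the two settings is counted; the accuracy of the continuum model is a separate matter.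

For this pair the rule is off by 0.4 kcal/mol, a miss within the 0.6 kcal/mol that covers eight pairs in ten; the ranking that can be given in the gas phase, with the 4-(methoxycarbonyl)phenyl member lower, is too close to call in the conductor-like model of acetonitrile.

How often such an estimate holds was counted on some computed cases of the class; for further cases it may hold less often.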